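`Clc1ccccc1[N:3]=[N+:7]=[N-:1].CO/[CH:9]=[CH:5]/C`

We begin with the ring of five atoms in which the bonds change, N3, N7, N1, C5 and C9, in `Clc1ccccc1[N:3]=[N+:7]=[N-:1].CO/[CH:9]=[CH:5]/C>>CO[C@@H:9]1[N:3](c2ccccc2Cl)[N:7]=[N:1][C@H:5]1C`. As drawn, from left to right, this step is a 1,3-dipolar cycloaddition of an azide to an alkene.

Let us read the drawing slowly. N3 carries the chlorophenyl ring, N1 is the terminal nitrogen of the azide, and N7 stands between them. On the alkene, C9 bears the methoxy group and C5 bears the methyl group. Two bonds form: N3-C9 and N1-C5. C9-C5 drops to a single bond. N3-N7 drops to a single bond as well.

Now we ask what we mean when we say "the barrier" of this step. From which point do we count it? How much does the number move if we keep the geometries and change the method? And what happens when we put a continuum around the molecules?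

The setting, unless another is named: electronic energy, ωB97M-V/def2-TZVP//B3LYP-D3(BJ)/def2-SVP, the gas phase, with a barrier measured from the separated molecules. For the pair in that convention, the calculation gives a 17.5 kcal/mol barrier at ωB97M-V/def2-TZVP//B3LYP-D3(BJ)/def2-SVP in the gas phase, in electronic energy, above the separated molecules. The partners can also meet in a complex at the reactant end of the path, and that minimum is a starting point of its own. From there, the same saddle point carries a 24.1 kcal/mol barrier at ωB97M-V/def2-TZVP//B3LYP-D3(BJ)/def2-SVP in the gas phase, in electronic energy, above the complex of the two partners.

We can put the same question to the level that produced the geometries. Counted from the complex of the two partners the barrier in electronic energy at B3LYP-D3(BJ)/def2-SVP in the gas phase is 8.8 kcal/mol higher than counted from the separated molecules. Keep basis-set superposition in mind: with a double-zeta basis, partners that sit close use each other's basis functions, so the complex and the saddle point both come out a few kcal/mol too low relative to the separated molecules.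

Next we hold the geometries still and change only the method. The barrier in electronic energy above the separated molecules in the gas phase, always with the saddle point and the minima on both sides as optimised at B3LYP-D3(BJ)/def2-SVP, comes to 11.6 kcal/mol at B3LYP-D3(BJ)/def2-SVP, 17.2 kcal/mol at B3LYP/6-31G(d), 15.1 kcal/mol at M06-2X/6-31G(d), 20.6 kcal/mol at M06-2X/def2-TZVP and 17.5 kcal/mol at ωB97M-V/def2-TZVP. Now we take the methods one at a time against the level of the geometries. On the board, set against B3LYP-D3(BJ)/def2-SVP, B3LYP/6-31G(d)//B3LYP-D3(BJ)/def2-SVP raises the barrier, counted from the separated molecules, by 5.6 kcal/mol; both barriers are in electronic energy in the gas phase. We write the second beside it: set against B3LYP-D3(BJ)/def2-SVP, M06-2X/6-31G(d)//B3LYP-D3(BJ)/def2-SVP raises the barrier, counted from the separated molecules, by 3.5 kcal/mol; both barriers are in electronic energy in the gas phase. The third entry goes beside that: set against B3LYP-D3(BJ)/def2-SVP, M06-2X/def2-TZVP//B3LYP-D3(BJ)/def2-SVP raises the barrier, counted from the separated molecules, by 9.0 kcal/mol; both barriers are in electronic energy in the gas phase.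

Last comes the continuum, with two models for each of two solvents. We start with one model: the barrier, counted from the separated molecules, moves by 0.1 kcal/mol on the way from the gas phase into a conductor-like polarizable continuum model of acetonitrile, at B3LYP-D3(BJ)/def2-SVP, in electronic energy: the two values count as about the same. Swapping the model, the barrier, counted from the separated molecules, falls by 1.7 kcal/mol on the way from the gas phase into the SMD (solvation model based on density) continuum model of acetonitrile, at B3LYP-D3(BJ)/def2-SVP, in electronic energy. Now a second solvent: the barrier, counted from the separated molecules, moves by 0.1 kcal/mol on the way from the gas phase into a conductor-like polarizable continuum model of toluene, at B3LYP-D3(BJ)/def2-SVP, in electronic energy: the two values count as about the same. With the same swap once more, the barrier, counted from the separated molecules, falls by 1.4 kcal/mol on the way from the gas phase into the SMD (solvation model based on density) continuum model of toluene, at B3LYP-D3(BJ)/def2-SVP, in electronic energy.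

Where does the step lead, once the ring has closed? The step has a -19.5 kcal/mol reaction energy at B3LYP-D3(BJ)/def2-SVP in the gas phase, in electronic energy, between the minima at the two ends of the path. It also has a -27.3 kcal/mol reaction energy at ωB97M-V/def2-TZVP//B3LYP-D3(BJ)/def2-SVP in the gas phase, in electronic energy, between the minima at the two ends of the path.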